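The forecaster saw the structures, the bonds that change, the level, the medium and the question put to it; it saw no number from the calculation. In front of it stood the step `COc1c[c:2]([N:3]=[N+:9]=[N-:5])[n:6]cn1>>COc1c[c:2]2[n:3][n:9][n:5][n:6]2cn1`. The step drawn here, read from left to right, is an azide-tetrazole ring closure.

Reading the left side, C2 belongs to a six-membered ring with two nitrogens in it. C2 carries a chain of three nitrogens, N3, N9 and N5, with N3 bonded to C2. The chain is drawn with a formal plus on N9 and a formal minus on N5. C2 is also bonded to the ring nitrogen N6. A methoxy group stands on the ring, at the carbon bonded to the second ring nitrogen. On the right side N6-N5 forms, and no bond breaks. The drawn product has a five-membered ring fused to the six-membered ring and carries no formal charges. Three questions come out of that drawing: how hard is it for N5 to reach N6, how long is the new bond at the top of the path, and where on the path does that top lie?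

The forecaster reasoned that the reacting atoms were already held close, because the azide hangs on C2 right beside N6. The forecaster thought the main price would be paid in bending the azide chain and in drawing N6 into the new ring. The forecaster argued that the methoxy group should donate density into the ring and make N6 a better attacker of N5. The forecaster concluded that this closure should be a fairly easy one. For the geometry, the forecaster pictured the new bond as partly drawn in by distance at the saddle point, with the azide already bent. The forecaster concluded that the transition state should stand roughly midway between reactant and product.

Now the calculation, one item at a time. The path has a single stage. The saddle point on this path has a single imaginary frequency of 285i cm-1.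

How high is the climb to close the ring? On energies, what follows is electronic energy at B3LYP-D3(BJ)/def2-TZVP on geometries from B3LYP-D3(BJ)/def2-SVP in the gas phase wherever nothing else is named, with each barrier counted from the minimum at the reactant end of the path. On the geometries optimised at B3LYP-D3(BJ)/def2-SVP, the saddle point's and those of the minima on both sides, the barrier in electronic energy above the minimum at the reactant end of the path in the gas phase comes to 22.4 kcal/mol at B3LYP-D3(BJ)/def2-SVP, 19.5 kcal/mol at B3LYP-D3(BJ)/6-31G(d), 24.6 kcal/mol at M06-2X/6-311+G(d,p), 21.7 kcal/mol at PBE0-D3(BJ)/def2-TZVP and 22.3 kcal/mol at B3LYP-D3(BJ)/def2-TZVP. The blind forecast of 18.0 kcal/mol for the barrier in electronic energy above the minimum at the reactant end of the path at B3LYP-D3(BJ)/def2-TZVP//B3LYP-D3(BJ)/def2-SVP in the gas phase was 4.3 kcal/mol too low.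

Next comes the surrounding medium, treated as a continuum. Going from the gas phase to the SMD (solvation model based on density) continuum model of toluene at B3LYP-D3(BJ)/def2-SVP, in electronic energy, lowers the barrier, counted from the reactant at its lowest located minimum, by 1.5 kcal/mol. The second solvent makes the other case: going from the gas phase to the SMD (solvation model based on density) continuum model of acetonitrile at B3LYP-D3(BJ)/def2-SVP, in electronic energy, lowers the barrier, counted from the reactant at its lowest located minimum, by 2.2 kcal/mol. Across the step as a whole there is a 7.9 kcal/mol reaction energy in electronic energy between the minima at the two ends of the path at B3LYP-D3(BJ)/def2-TZVP//B3LYP-D3(BJ)/def2-SVP in the gas phase.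

The new bond is the next thing to look at, from the finished ring back to the top of the climb. The optimised product has N6-N5 measuring 1.36 Å at the product end of the path. The optimised saddle point has N6-N5 measuring 1.93 Å at the transition state. The forecast of 2.05 Å for N6-N5 was 0.12 Å too long, which counts as a hit.

What remains is the electron count around the closing ring, and where the top of the path lies. By bond order is meant the Wiberg bond order in the IAO basis, by charge the IAO charge, at B3LYP-D3(BJ)/def2-SVP. For the ring nitrogen the charges are -0.36 e on N6 at the reactant end of the path against -0.21 e on N6 at the transition state. For the end of the chain they are -0.12 e on N5 at the reactant end of the path against -0.06 e on N5 at the transition state. The saddle point shows N6-N5 with a bond order of 0.48, C2-N3 with a bond order of 1.21 and N9-N5 with a bond order of 2.08. N6-N5 has made 41% of its change in bond order. The blind forecast that the transition state would be central holds: this is a central transition state.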